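A: The forecaster thought on first sight that the hydroperoxy oxygen would have to bridge two carbons while the carbonyl oxygen closed a small ring. The reactant is `C[C:2](C)([O:5]O)[C:9](=[O:7])O` and the product is `CC1(C)O[C@]1(O)OO`.

B: Read the bonds off the drawing for me.

A: O5 sits on the carbon that carries two methyl groups, C2. C2-O5 breaks. C9-O5 forms at the carboxyl carbon. C2-O7 forms as well, which gives a three-membered ring of C2, O7 and C9 in the product.

B: What did the forecaster make of the cost?

A: The forecaster reasoned that the two methyl groups would steady positive charge on C2 as O5 departs. It thought that this help would be outweighed. The forecaster judged the hydroperoxy group a poor migrating group, and it judged the carbonyl oxygen a weak nucleophile. It expected the product to give up the conjugation of the acid group and to lie high in energy. The barrier was therefore expected to be that of a costly rearrangement of several bonds.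

B: And the place of the saddle point?

A: The forecaster argued that a high-lying product should pull the transition state toward the product side. It expected both new bonds to be partly made there, with the ring mostly assembled.

B: Which new bond did it see as the tighter one?

A: The forecaster assumed that O7 would already stand close to C2 by the geometry of the carbonyl group. It reasoned that O5 would have the greater way to travel. The contact of O7 with C2 should then be somewhat tighter than that of O5 with C9.

B: Now the optimised geometry. Where does O5 stand relative to C9?

A: The saddle point, where the reacting atoms form a ring of four, has a C9-O5 distance of 1.51 Å at the transition state. On this contact, the forecast of 2.05 Å for C9-O5 was 0.54 Å too long.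

B: And the ring closure at C2?

A: There the calculation finds a C2-O7 distance of 2.26 Å. The forecast of 1.95 Å for C2-O7 was 0.31 Å too short.

B: What of the bond being given up?

A: The same structure shows a C2-O5 distance of 2.30 Å, set against a C2-O5 distance of 1.42 Å at the reactant end of the path.

B: How far has each bond come?

A: A convention is needed: by bond order is meant the Wiberg bond order in the IAO basis, by charge the IAO charge, at B3LYP-D3(BJ)/def2-SVP. By that count C9-O5 stands at 75% of its change in bond order at the transition state, and C2-O7 stands at 26% of its change in bond order. For the departing oxygen, C2-O5 stands at 84% of its change in bond order.

B: And over all three?

A: In the mean, the three forming and breaking bonds have made 62% of their change in bond order on average. As to where the saddle point lies, the blind forecast that the transition state would be late holds: this is a late transition state.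

B: Then the height. Under which convention?

A: For the energy, what follows is electronic energy at ωB97M-V/def2-TZVP on geometries from B3LYP-D3(BJ)/def2-SVP in the gas phase wherever nothing else is named, with each barrier counted from the minimum at the reactant end of the path. The climb from `CC(C)(OO)C(=O)O` comes out as a barrier of 70.5 kcal/mol in electronic energy above the minimum at the reactant end of the path at ωB97M-V/def2-TZVP//B3LYP-D3(BJ)/def2-SVP in the gas phase.

B: How does that compare?

A: The blind forecast of 56.0 kcal/mol for the barrier in electronic energy above the minimum at the reactant end of the path at ωB97M-V/def2-TZVP//B3LYP-D3(BJ)/def2-SVP in the gas phase was 14.5 kcal/mol too low.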